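In `CC[C:2]#[N+:3][N-:4]C` an ethyl group sits on C2 and a methyl group on N4, and in `N#C[C:5](C#N)=[CH2:9]` two cyano groups sit on C5 and C9 carries two hydrogens; the product side is `CC[C:2]1=[N:3][N:4](C)[CH2:9][C:5]1(C#N)C#N`. The step drawn here, read from left to right, is a 1,3-dipolar cycloaddition of a nitrile imine to an alkene. The nitrile imine offers a chain of three atoms, C2, N3 and N4, with C2-N3 drawn as a triple bond, a formal positive charge on N3 and a formal negative charge on N4. N3 bears no substituent. The alkene offers C5 and C9, joined by a double bond. On the product side, C2-C5 is a new bond between the ethyl-bearing carbon and the carbon with the two cyano groups, and N4-C9 is a new bond between the methyl-bearing nitrogen and the methylene end. C5-C9 drops to a single bond. C2-N3 is drawn as a double bond in the product, and the formal charges on N3 and N4 are gone. No bond between two atoms is lost outright. C5 has four carbon neighbours in the product: C2, C9 and the carbons of its two cyano groups. N4 has three neighbours: N3, C9 and its methyl carbon. The product is a neutral molecule with a five-membered ring that contains two adjacent nitrogen atoms. The geometries come from B3LYP-D3(BJ)/def2-SVP and stay the same at both levels; all energies are electronic energies in the gas phase; a reaction energy is the difference between the separate, relaxed molecules of the two sides. This step's reaction energy reads -52.5 kcal/mol at B3LYP/def2-SVP and -60.7 kcal/mol at B3LYP-D3(BJ)/def2-SVP, a shift of -8.2 kcal/mol. In this class, with 323 steps counted, the shift has a median of -7.1 kcal/mol, eight of ten from -9.2 kcal/mol to -5.6 kcal/mol; among those counted, this step lies inside that span. Given a further step of the class, the reaction energy at B3LYP-D3(BJ)/def2-SVP is estimated as the one at B3LYP/def2-SVP less 7.1 kcal/mol, allowing 2.1 kcal/mol, as far as that span reaches from the median; the margin tells how well the one level can stand in for the other in this class, not how accurate either is. This step by the rule: -52.5 kcal/mol less 7.1 kcal/mol comes to -59.6 kcal/mol, where B3LYP-D3(BJ)/def2-SVP gives -60.7 kcal/mol; the difference, 1.1 kcal/mol, is inside the margin.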